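Notes to self on one step of a cation.

At the reactant end of the path sits `[CH2:5]=[C:4](Cl)C(=[OH+])/[CH:6]=[CH:2]/C(F)(F)F`, with the positive charge drawn on oxygen. The carbon bearing that oxygen carries two arms. One arm starts at C4, which bears the chlorine and is double-bonded to the methylene end C5. The other arm starts at C6, which is double-bonded to C2, and C2 bears the trifluoromethyl group. C5 carries two hydrogens; C6 and C2 carry one each. In this structure C5 and C2 are joined only through C4, the oxygen-bearing carbon and C6.

The change as drawn, with labels on the reacting atoms: `[OH+]=C([C:4](Cl)=[CH2:5])/[CH:6]=[CH:2]/C(F)(F)F>>OC1=[CH:6][C@H:2](C(F)(F)F)[CH2:5][C+:4]1Cl`

The step drawn here, read from left to right, is a Nazarov cyclisation.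

The drawn product `OC1=[CH:6][C@H:2](C(F)(F)F)[CH2:5][C+:4]1Cl` has a five-membered ring. The new bond is C5-C2. C5-C4 drops to a single bond, and C6-C2 drops to a single bond. The oxygen-bearing carbon is now drawn with a double bond to C6, its bond to oxygen drops to a single bond, the oxygen still carries its hydrogen, and the positive charge is drawn on C4, which keeps the chlorine. C2 keeps the trifluoromethyl group and is drawn with a defined configuration.

Two conventions for these notes. Here energies are given in electronic energy at B3LYP-D3(BJ)/def2-SVP in the gas phase, unless something else is named, and a barrier is counted from the minimum at the reactant end of the path. Also, by bond order is meant the Wiberg bond order in the IAO basis.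

Now along the path. The bond to watch is C5-C2.

At 24% of the stretch of the path in which the bonds change the electronic energy at B3LYP-D3(BJ)/def2-SVP in the gas phase is 10.3 kcal/mol above the minimum at the reactant end of the path, with C5-C2 at 2.50 Å (bond order 0.16).

Where does the transition state lie? The transition state lies at 48% of the stretch of the path in which the bonds change.

How high is it? The calculation gives a barrier of 13.5 kcal/mol in electronic energy above the minimum at the reactant end of the path at B3LYP-D3(BJ)/def2-SVP in the gas phase. Beside it stands a barrier of 14.6 kcal/mol in electronic energy above the minimum at the reactant end of the path at ωB97M-V/def2-TZVP//B3LYP-D3(BJ)/def2-SVP in the gas phase.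

How far has the bond change come at the transition state? Judged by how far the bond change has come at the transition state, 36% (under 40% early, over 60% late), the transition state is early; the per cent of the stretch says where it lies on the way, which is another measure.

The path has a single stage.

Where on the stretch is the new bond C5-C2 half changed? C5-C2 is half changed at 58% of the stretch of the path in which the bonds change.

Back to the atoms C5 and C2 once more.

At 74% of the stretch of the path in which the bonds change the electronic energy at B3LYP-D3(BJ)/def2-SVP in the gas phase is 5.5 kcal/mol above the minimum at the reactant end of the path, with C5-C2 at 1.86 Å (bond order 0.75).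

At 74% of that stretch the path is not yet at its end: the energy there lies 23.4 kcal/mol above the minimum at the product end of the path. The step as a whole comes out with a reaction energy of -17.9 kcal/mol in electronic energy between the minima at the two ends of the path at B3LYP-D3(BJ)/def2-SVP in the gas phase.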